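`N=[C:3]=[N:7][C:9](=O)[OH:6]`

What does this step do to its atoms, and what margin should I keep on a barrier of its kind?

The ring of four atoms in which the bonds change at the saddle point is O6, C3, N7 and C9, in the reaction `N=[C:3]=[N:7][C:9](=O)[OH:6]>>[H]/N=[C:3](/[N:7]=[C:9]=O)[OH:6]`.

A carbon-oxygen bond forms, a carbon-oxygen bond breaks, a carbon-nitrogen single bond becomes a double bond and a carbon-nitrogen double bond becomes a single bond: this step and the other members of its class, steps that start from one molecule, taken from a public data set and computed anew, share this pattern of bonds.

For the class it counts which bonds change and which of them share an atom, nothing else in the molecule; no member has more than 9 non-hydrogen atoms.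

The reactant is a carbodiimide: a terminal nitrogen bearing one hydrogen is double-bonded to C3, and C3 is double-bonded to N7. N7 also bears a carboxyl carbon, C9, by a single bond, and C9 holds a doubly bonded oxygen and the hydroxyl oxygen O6 with its hydrogen. C3 bears only its two nitrogens. In this step the new O6-C3 bond forms at that central carbon, and C9-O6 breaks. N7-C3 drops to a single bond, and C9-N7 rises to a double bond. New in the product is an isocyanate end at N7: C9 now bears two double bonds, one to N7 and one to its oxygen, and C3 bears the hydroxyl group of O6 alongside its two nitrogens.

B3LYP-D3(BJ)/def2-SVP, gas phase, for energies, geometries and harmonic frequencies alike; in this class one molecule passes through the saddle point, and both barriers count from the minimum at the reactant end of the path.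

Vibrations keep half a quantum each even at absolute zero: the zero-point energy; its change on the way to the saddle point goes into the barrier.

This step's barrier goes from 39.0 kcal/mol in electronic energy to 37.8 kcal/mol with zero-point energy: by -1.2 kcal/mol.

66 steps of the class are counted: their median correction is -2.2 kcal/mol, and four of five run from -2.8 kcal/mol to -1.3 kcal/mol; this step's correction lies over that range.

An estimate for a further step of the class: its electronic barrier with 2.2 kcal/mol taken off, give or take 0.9 kcal/mol; at least four counted steps in five bear that out.

The rule's answer for this step is 36.8 kcal/mol, the calculated barrier 37.8 kcal/mol; they part by 1.0 kcal/mol: outside the margin.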